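In the reaction `C[C:6]1=[CH:4][CH2:9][CH2:12][CH:8]=[C:7]1C=O.N#C/[CH:1]=[CH:2]\C#N>>C[c:6]1[cH:4][cH:9][cH:12][cH:8][c:7]1C=O.N#C[CH2:1][CH2:2]C#N`, a cyano group and one hydrogen sit on each of the alkene carbons C1 and C2, while two hydrogens sit on each of the bonded ring carbons C9 and C12. The step drawn here, read from left to right, is a transfer of two hydrogens from a dihydroarene to an alkene, drawn as one step. The ring molecule on the left is a six-membered carbon ring with two double bonds, C6-C4 and C8-C7. C6 bears a methyl group and C7 a formyl group, and these two carbons are ring neighbours. C4 is bonded to C9 and C8 to C12, and each of C4 and C8 carries one hydrogen. The partner is a cis alkene: its two cyano groups stand on the same side of the C1-C2 double bond. On the product side stands a benzaldehyde with the methyl group on the ring carbon next to the one bearing the formyl group, and in this benzene ring C9 and C12 each carry one hydrogen. Beside it stands butanedinitrile, in which C1 and C2 are methylene carbons, each bearing one cyano group. H9 passes from C9 to C1, and H12 passes from C12 to C2. The new bonds are H9-C1 and H12-C2; the bonds lost are H9-C9 and C12-H12. C1-C2 drops to a single bond. C9-C4, C9-C12, C12-C8 and C6-C7 gain double-bond character. C6-C4 and C8-C7, drawn double in the reactant, become bonds of the benzene ring. One set of geometries, optimised at B3LYP-D3(BJ)/def2-SVP, serves both levels; the energies are electronic, in the gas phase; by reaction energy is meant the difference between the separate, relaxed molecules of the two sides. This step's reaction energy is -39.5 kcal/mol at M06-2X/def2-TZVP and -38.8 kcal/mol at ωB97M-V/def2-TZVP, a shift of +0.7 kcal/mol. Over 50 counted steps of this class, the median shift is +0.6 kcal/mol, with eight of ten between +0.4 kcal/mol and +0.9 kcal/mol; this step, one of those counted, lies inside that span. For a further step of this class, add 0.6 kcal/mol to the value at M06-2X/def2-TZVP, and the result estimates that step's reaction energy at ωB97M-V/def2-TZVP; 0.3 kcal/mol is the margin, that span's farthest reach from its median; that margin is on the change of level alone. Applied to this step, the rule turns -39.5 kcal/mol into -38.9 kcal/mol (plus 0.6 kcal/mol), where ωB97M-V/def2-TZVP gives -38.8 kcal/mol; the two values lie 0.1 kcal/mol apart, inside the margin; the rule aside, 0.7 kcal/mol separates the value at M06-2X/def2-TZVP from the value at ωB97M-V/def2-TZVP.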